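Let us begin with the drawn structures: `C=C1C[C@H]2C[C@](C)(CCC3=CC(=O)O[C@@]32OC)[C@]1(C)[OH:3].CN(C)c1cc[n+:5]([C:2](C)=O)cc1.CC(=O)[O-:7]>>C=C1C[C@H]2C[C@](C)(CCC3=CC(=O)O[C@@]32OC)[C@]1(C)[O:3][C:2](C)=O.CC(=O)[OH:7].CN(C)c1cc[n:5]cc1`. On the left we have three partners. The substrate carries a tertiary hydroxyl group made of O3 and H3. The carbon bearing O3 also carries a methyl group, and it lies in a ring between the carbon of the exocyclic methylene and a quaternary carbon. The acetyl dimethylaminopyridinium has its acetyl carbon C2 bonded to the ring nitrogen N5, and it bears a formal positive charge. The acetate bears a formal negative charge, and O7 is its labelled oxygen. On the right, O3 carries the acetyl group, the former H3 sits on O7, and N5 is the neutral ring nitrogen of the dimethylaminopyridine.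

What happens here is an acyl transfer from an acyl pyridinium ion to an alcohol, with a carboxylate taking the proton.

What is the barrier, and how long are O3-C2 and H3-O7 at the transition state? The forecaster was shown the structures, the changing bonds, the method and the questions, but no number. The forecaster judged the acetyl pyridinium to be very electrophilic. It reasoned that neutralising the charges would make the step intrinsically easy. It expected a tightly bound ion pair in the gas phase, and it reasoned that the transition state would have to pull the acetate partly towards the alcohol proton. Against this the forecaster argued that a tertiary oxygen beside a quaternary carbon would have a hard approach to the acetyl carbon, and that this would lift the barrier above that of a simple alcohol. From these opposing arguments the forecaster inferred its figure for the barrier.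

For the geometry, the forecaster reasoned that acetate would be a much stronger base in the gas phase than the alcohol would be an acid. It thought that a full alkoxide would become favourable only as it bonded to the acyl carbon. The proton should therefore be largely transferred to O7 at the transition state. O3-C2 should remain long there, because of the hard approach and the strong electrophile.

Now the calculation.

Behind both energies and geometries stands a neural network potential, OrbMol v2. The potential stands in for ωB97M-V with def2-TZVPD. A small network taught on like steps at the potential's target DFT level adjusted the electronic energies and left the geometries unchanged. Values are gas-phase electronic energy, counted from the path's first minimum; at the reactant end the molecules lie together as a single complex.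

This step costs a barrier that comes to 15.2 kcal/mol. The blind guess of 15.0 kcal/mol for the barrier was 0.2 kcal/mol too low. The balance of the step is a -10.7 kcal/mol reaction energy from the first minimum to the last, with the products still together as one complex. One conformer and arrangement of the partners was followed, and a lower one is not ruled out.

Next we take up the two bonds that break, C2-N5 and O3-H3. The reactants have a C2-N5 separation of 1.47 Å at the reactant end of the path and O3-H3 at 0.99 Å at the start of the path. On the board beside them we write C2-N5 at 1.53 Å in the transition structure and O3-H3 at 1.30 Å at the saddle point. Bond orders are Wiberg's, from GFN2-xTB. The same two bonds carry a bond order of 0.81 for C2-N5 in the transition state and a bond order of 0.30 for O3-H3.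

Now we come to the two bonds that form. Here we write a bond order of 0.37 for O3-C2 and a bond order of 0.52 for H3-O7. For the carbon-oxygen bond we put up O3-C2 at 1.36 Å at the path's end, and next to it O3-C2 at 1.92 Å at the saddle point. The guess of 1.78 Å for O3-C2 proved 0.14 Å too short. For the bond to the proton we put up H3-O7 at 0.98 Å at the end of the path, and next to it H3-O7 at 1.14 Å at the transition state. The guess of 1.12 Å for H3-O7 turned out 0.02 Å too short. The electronic energies include no zero-point energy, and a hydrogen moves in this step. The path ends with the pyridine off the carbon, and a shallow adduct in between cannot be ruled out at the reference level.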